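What can be read off the drawing before any number is asked for? The reactant is `CC(C)(C)C(O)NC(N)=O`, with labels `C[C:5](C)(C)[CH:9]([OH:4])[NH:3][C:10](N)=[O:1]`. C5 is the central carbon of a tert-butyl group and carries three methyl groups. It is bonded to C9, which also bears one hydrogen, the hydroxyl group made of O4 and H4, and the nitrogen N3. N3 bridges to C10, the carbonyl carbon, which bears an amino group and the doubly bonded O1. The product is `C[C:5](C)(C)[C:10](N)([OH:1])[NH:3][CH:9]=[O:4]`. Comparing the two drawings, C5-C9 breaks and C5-C10 forms. O4-H4 breaks and O1-H4 forms. C9-O4 rises to a double bond, and C10-O1 drops to a single bond. The reacting atoms form a ring of six atoms at the transition state.

What would one say with the structures alone? The forecaster reasoned that a saturated alkyl group has no easy way to shift across the bridging nitrogen, and that the climb should therefore be costly. It reasoned that a tertiary migrating carbon could take on cationic character, so that C5-C9 should stretch ahead of the making of the new carbon-carbon bond. The forecaster thought the proton transfer would be cheap and would come after the heavy-atom motion, once O4 had taken on carbonyl character. From this it expected C5-C9 to change before O4-H4, with a carbon-migration stage and then a proton-transfer stage through one saddle point. The forecaster judged that the loss at the urea end and the gain at the formyl end should about offset, so that the transition state should be central.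

Two conventions have to be fixed before the path can be followed. On energies: unless something else is named, an energy here is an electronic energy at B3LYP-D3(BJ)/def2-SVP in the gas phase, and a barrier is counted from the minimum at the reactant end of the path. On the bonds: by bond order is meant the Wiberg bond order in the IAO basis.

Where do the proton and the tert-butyl carbon stand near the start of the stretch? Here, 24% into the stretch of the path in which the bonds change, the electronic energy at B3LYP-D3(BJ)/def2-SVP in the gas phase stands at 69.4 kcal/mol above the minimum at the reactant end of the path; C5-C10 is 2.63 Å long (bond order 0.04), O1-H4 is 1.28 Å long (0.36), C5-C9 is 2.08 Å long (0.68), O4-H4 is 1.22 Å long (0.50).

The next thing to know is where the top of the path lies. In the calculation, the transition state lies at 54% of the stretch of the path in which the bonds change. On that position: the blind forecast that the transition state would be central does not hold: judged by how far the bond changes have come, the transition state is late.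

How high is the top? The path's own level gives a barrier of 83.1 kcal/mol in electronic energy above the minimum at the reactant end of the path at B3LYP-D3(BJ)/def2-SVP in the gas phase. A single-point energy on the same geometries yields a barrier of 89.3 kcal/mol in electronic energy above the minimum at the reactant end of the path at ωB97M-V/def2-TZVP//B3LYP-D3(BJ)/def2-SVP in the gas phase. The blind forecast of 52.0 kcal/mol for the barrier in electronic energy above the minimum at the reactant end of the path at B3LYP-D3(BJ)/def2-SVP in the gas phase came out 31.1 kcal/mol too low.

Then the sequence has to be asked bond by bond. For the two bonds to the proton, along the path O4-H4 and O1-H4 change together. For the two bonds of the migrating carbon, along the path C5-C10 lags behind C5-C9. Proton against new carbon-carbon bond: along the path O1-H4 changes before C5-C10. The guess that the proton transfer would come after the carbon migration therefore does not hold. As to the old carbon-carbon bond against the old bond to hydrogen, the blind forecast that C5-C9 would change before O4-H4 along the path has the bond orders near the start of the stretch leaning against it: they put O4-H4 ahead, though the lead is not wide enough on every measure for a firm call. Regarding the number of stages, the forecast that the path would run in two stages does not hold: along the path the bonds change in one stage.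

What is left to do at the product end of the stretch? The bond to watch there is C5-C10, beside the energy: 97% into the stretch of the path in which the bonds change, the electronic energy at B3LYP-D3(BJ)/def2-SVP in the gas phase stands at 69.9 kcal/mol above the minimum at the reactant end of the path; C5-C10 is 2.06 Å long (bond order 0.67), O1-H4 is 0.98 Å long (0.79), C5-C9 is 2.58 Å long (0.04), O4-H4 is 1.88 Å long (0.07).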